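On seeing `[nH]1c(nc2cc(Cl)c(cc21)Cl)[C@@]1(C(F)(F)F)OCC[CH2:9]1.[N:4]1([O:8])C(c2c(C1=O)cccc2)=O>>n1c2c([nH]c1[C@@]1([CH:9]CCO1)C(F)(F)F)cc(Cl)c(Cl)c2.c12C([N:4]([OH:8])C(c2cccc1)=O)=O`, the forecaster reasoned that C9 was not the activated position next to the ring oxygen. As drawn, the step is a hydrogen atom transfer to the phthalimide N-oxyl radical. The forecaster saw the structures, the bonds that change, the method and the questions, and no number.

The forecaster reasoned that the radical at C9 would get no lone-pair help from oxygen and no conjugation with the benzimidazole because the quaternary centre would separate them. The forecaster judged it to be a plain secondary alkyl radical. It assumed a carbon-hydrogen bond at least as strong as that in a cycloalkane. The oxygen-hydrogen bond formed in the product was thought to be notably weaker, so the step should cost energy overall. The forecaster argued that the trifluoromethyl group and the electron-poor quaternary carbon would pull density from the carbon-hydrogen bond. It reasoned that this pull would work against charge transfer to the electrophilic oxyl radical and would raise the barrier. It also expected that any contact between the benzimidazole nitrogen-hydrogen group and the oxyl partner would be partly given up, which should add to the apparent barrier. Since the step should be uphill, the forecaster expected a late, product-like transition state. It pictured H9 well along in its transfer, with C9-H9 stretched and H9-O8 short.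

Now for the calculated values, which a chemist like me reads with that reasoning in hand. Counting starts at the partners' complex, with gas-phase electronic energy. The origin of both geometries and energies is a neural network potential, OrbMol v2. The potential was built to copy ωB97M-V/def2-TZVPD. A small network taught on like steps at the potential's target DFT level adjusted the electronic energies and left the geometries unchanged.

The energy balance of the step comes to a 14.8 kcal/mol reaction energy between the two end minima, where the products lie together as one complex. The hurdle for moving the hydrogen is a 28.5 kcal/mol barrier. The blind guess of 22.0 kcal/mol for the barrier lay 6.5 kcal/mol too low. A single arrangement and conformer of the partners was followed, and a lower one may exist.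

Now the geometry, beginning with the radical's own nitrogen-oxygen link. The reactant shows N4-O8 of length 1.25 Å at the reactant end, the transition state shows N4-O8 measuring 1.32 Å at the transition state, and the product shows an N4-O8 separation of 1.36 Å in the path's last minimum.

The carbon that gives up H9 comes next. The reactant has a C9-H9 separation of 1.09 Å at the path's reactant end, and the transition state has C9-H9 at 1.37 Å at the transition state. The forecast of 1.33 Å for C9-H9 lay 0.04 Å too short.

The oxygen side remains. The product has an H9-O8 separation of 0.99 Å at the end of the path, and the transition state has H9-O8 at 1.17 Å in the transition state. The guess of 1.21 Å for H9-O8 turned out 0.04 Å too long. Zero-point energy is not part of the electronic energies, while a hydrogen moves in this step. Not drawn is a hydrogen bond at the end, from the former H9 to a ring nitrogen (three bonds from C9).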